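`C[CH:7]1[CH2:9][O:6][CH:5]1N`

Which bonds change in this amino-substituted oxetane, and what does its barrier tell me about a further step of the same make?

Start with the four bonds at stake, C7-C9, C5-O6, C5-C7 and C9-O6, in the reaction as drawn: `C[CH:7]1[CH2:9][O:6][CH:5]1N>>C/[CH:7]=[CH:5]/N.[O:6]=[CH2:9]`. The bonds that change in this step: a carbon-carbon bond breaks, a carbon-oxygen bond breaks, a carbon-carbon single bond becomes a double bond and a carbon-oxygen single bond becomes a double bond; the members of its class, steps that start from one molecule, drawn from two public data sets and recomputed here, share this pattern. Of a structure only the changing bonds, and which of them have an atom in common, decide on membership; 9 non-hydrogen atoms is the largest member's size.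

The reactant is a single molecule, an oxetane: a saturated ring of four atoms that runs from C5 to C7, on to C9, on to O6 and back to C5. C5 carries the amino group and one hydrogen. C7 carries the methyl group and one hydrogen. C9 is the methylene carbon of the ring, with its two hydrogens, and O6 is the ring oxygen. No formal charge is drawn on any atom.

Now take the changes one by one. C7-C9 breaks and C5-O6 breaks, and these two bonds share no atom. C5-C7 rises to a double bond, and C9-O6 rises to a double bond. All four bonds of the ring are therefore involved, and the one molecule becomes two. The new C5-C7 double bond belongs to an enamine, with the amino group and a hydrogen on C5 and the methyl group and a hydrogen on C7. The new C9-O6 double bond belongs to formaldehyde, where C9 bears two hydrogens and O6 bears nothing else.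

In this class one molecule passes through the saddle point; level, geometries and harmonic frequencies: B3LYP-D3(BJ)/def2-SVP; an ideal gas, 298.15 K, 1 atm; barriers count from the minimum at the reactant end of the path. To reach a free energy of activation the electronic barrier is corrected for zero-point energy, for thermal enthalpy and, through minus the temperature times its change, for entropy. This step's barrier goes from 43.8 kcal/mol in electronic energy to 40.4 kcal/mol in free energy: by -3.4 kcal/mol. By itself the entropy term is -0.8 kcal/mol: on one molecule's way to the saddle point, translation and nearly all rotation stay as they were. 90 of this class's steps give a median correction of -3.5 kcal/mol; their middle four fifths span -4.6 kcal/mol to -2.7 kcal/mol; the step told here lies inside that range. An estimate for a further step of the class: its electronic barrier with 3.5 kcal/mol taken off, give or take 1.1 kcal/mol; at least four counted steps in five bear that out. On this step the rule predicts 40.3 kcal/mol, the calculation finds 40.4 kcal/mol, 0.1 kcal/mol away, inside the margin.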